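Start at the reactant end of the path, with two separate molecules on the page. The reaction as drawn is `[CH:7]#[N+:6][NH-:4].O=[N+]([O-])c1cccc([C:2]#[CH:5])c1>>O=[N+]([O-])c1cccc(-[c:2]2[cH:7][n:6][nH:4][cH:5]2)c1`.

Take the small partner, `[CH:7]#[N+:6][NH-:4]`, atom by atom. It is a chain of three heavy atoms. C7 carries one hydrogen and is drawn triple-bonded to N6, N6 bears the formal positive charge, and N4 at the other end bears the formal negative charge and one hydrogen. The other partner, `[CH:5]#[C:2]c1cccc([N+](=O)[O-])c1`, is a benzene ring with a nitro group and, meta to it, an alkyne. The alkyne carbon C2 sits on the ring, and C5 at the open end carries one hydrogen. As drawn, from left to right, this step is a 1,3-dipolar cycloaddition of a nitrile imine to an alkyne.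

Reading across the arrow, two bonds have to form: C7-C2 and N4-C5. The product, `O=[N+]([O-])c1cccc(-[c:2]2[cH:7][n:6][nH:4][cH:5]2)c1`, carries a five-membered ring. Going round it one meets C2, C7, N6, N4 and C5, and C5 is bonded back to C2. The benzene ring with its nitro group hangs on C2 on both sides of the arrow. In the drawing, C7, N4 and C5 each keep their hydrogen. For someone who makes rings like this, the plain point is that every atom of both partners turns up in the drawn product.

To put energies on the path, two conventions come in. The level is B3LYP-D3(BJ)/def2-SVP in the gas phase, the energies are given in electronic energy and a barrier is counted from the complex of the two partners, unless something else is named. By bond order is meant the Wiberg bond order in the IAO basis, by charge the IAO charge.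

Where does the transition state lie? The transition state comes at 23% of the stretch of the path in which the bonds change. Is that early or late? Early or late is judged here by the bond orders: on average the two forming bonds have come 17% of their way at the transition state (early under 40%, late over 60%), which makes it early; the place on the way, in per cent of the stretch, is a second measure. The path runs in one stage.

The atom pairs to watch are C7 with C2 and N4 with C5. At 23% of the stretch of the path in which the bonds change, the electronic energy at B3LYP-D3(BJ)/def2-SVP in the gas phase is 11.2 kcal/mol above the complex of the two partners, with C7-C2 at 2.36 Å (bond order 0.22), N4-C5 at 2.35 Å (0.23).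

How high is the climb? The calculation finds a barrier of 11.2 kcal/mol at B3LYP-D3(BJ)/def2-SVP in the gas phase, in electronic energy, above the complex of the two partners, and beside it stands a barrier of 12.5 kcal/mol at ωB97M-V/def2-TZVP//B3LYP-D3(BJ)/def2-SVP in the gas phase, in electronic energy, above the complex of the two partners.

Now look once more at C7 with C2 and N4 with C5. At 50% of the stretch of the path in which the bonds change, the electronic energy at B3LYP-D3(BJ)/def2-SVP in the gas phase is 4.7 kcal/mol below the complex of the two partners, with C7-C2 at 2.00 Å (bond order 0.64), N4-C5 at 2.05 Å (0.62).

The point at 50% of that stretch is not the path's end: its energy stands 100.4 kcal/mol above the minimum at the product end of the path. Overall the step has a reaction energy of -105.1 kcal/mol at B3LYP-D3(BJ)/def2-SVP in the gas phase, in electronic energy, between the minima at the two ends of the path.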